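`[CuH:3]<-1<-2(<-[CH2:1]=[CH:4]1CN1C(/C(=C/c3cc(c(cc3OC)OCC=C(C)C)Br)SC1=O)=O)<-[P](C)(C)CCC[P]2(C)C`

Start with what stays put: the ring of sulfur, nitrogen and its carbonyls, the carbon-carbon double bond leading from that ring to the aryl group, and the aryl group itself with its bromine, methoxy and dimethylallyl ether all come through this step untouched. Both phosphorus atoms also stay on Cu3. Here is the step, with the moving atoms labelled: `[CuH:3]<-1<-2(<-[CH2:1]=[CH:4]1CN1C(/C(=C/c3cc(c(cc3OC)OCC=C(C)C)Br)SC1=O)=O)<-[P](C)(C)CCC[P]2(C)C>>[Cu:3]<-1(<-[P](C)(C)CCC[P]1(C)C)[CH2:1][CH2:4]CN1C(S/C(C1=O)=C\c1cc(c(cc1OC)OCC=C(C)C)Br)=O`. The drawing shows an insertion of an alkene into a copper-hydrogen bond that leaves copper on the end carbon. At the start Cu3 bears bis(dimethylphosphino)propane, and it also carries H3 and holds the alkene C1-C4 side-on. That alkene belongs to an allyl group on the ring nitrogen: C1 is its terminal carbon, and C4 carries the methylene attached to nitrogen. As drawn, C4-H3 forms while Cu3-H3 and Cu3-C4 break. Two questions come up when you look at this drawing. Which alkene carbon ends up on copper, and could the hydride go after another group in the molecule first? There is also the matter of which spin state to use. Both geometries and energies were produced by a neural network potential, OrbMol v2; the potential was trained to reproduce ωB97M-V/def2-TZVPD, and a small network, taught at that level on copper hydride insertions that leave copper on the inner carbon and on like steps at other metals, but on none that leave copper on the end carbon, corrected both geometries and energies. The direction of addition was fixed by the drawing and not chosen by the calculation, and the direction that puts Cu3 on C4 is not covered here. No other reactive group of the molecule was tested. All three points were calculated as singlets. Now for the shape, starting with the atoms around copper. Cu3-H3 runs from 1.59 Å before the step to 1.61 Å at the saddle, and Cu3-C4 goes from 2.16 Å before the step to 2.10 Å at the transition state. C4-H3 reads 1.61 Å at the saddle point, and C4-C1 is 1.36 Å before the step and 1.43 Å at the saddle point. After the step, C1-C4 is a single bond in an alkyl chain on Cu3. No bond lengths are quoted for the end, as too few were checked. Now the energies. Counting starts at the starting form, in gas-phase electronic energy. The step takes a climb of 9.8 kcal/mol to the saddle point. One starting conformer underlies the barrier. The end lies 13.2 kcal/mol below the start, which leaves a barrier that comes to 23.0 kcal/mol for the way back. Zero-point energy is not part of the electronic energies, and a hydrogen moves in this step.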